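Start with the bonds, and read them off the reaction as drawn: `COC(=O)C[N+:3](=[CH2:5])[O-:1].N#CC[N:2]=[CH2:6]>>COC(=O)C[N:3]1[CH2:5][CH2:6][N:2](CC#N)[O:1]1`. Which bonds have to be made? Two: C5-C6 forms, and O1-N2 forms. And what is broken? C5-N3 drops to a single bond, and C6-N2 drops to a single bond. O1 stays on N3, so the five atoms O1, N2, C6, C5 and N3 close a ring in the drawn product. The chain with the ester group stays on N3, and the cyanomethyl group stays on N2.

As drawn, from left to right, this step is a 1,3-dipolar cycloaddition of a nitrone to an imine. This way round is one of two ways in which these two partners could add; calculation alone does not settle which way such partners take in an experiment.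

Where does the geometry come from? The saddle point, which has the exo shape, and the minima on both sides were optimised at B3LYP-D3(BJ)/def2-SVP, and every other level you meet here is a single point on those geometries. So ask two questions of this one saddle point. What does each level give, and how large is the shift against the geometry's own level? For what comes now, the level is B3LYP-D3(BJ)/def2-SVP in the gas phase, the energies are given in electronic energy and a barrier is counted from the separated molecules, unless something else is named.

We begin at home, where the calculation gives a barrier of 8.1 kcal/mol in electronic energy above the separated molecules at B3LYP-D3(BJ)/def2-SVP in the gas phase. We take the levels one functional and one basis set at a time. Beside it stands a barrier of 14.4 kcal/mol in electronic energy above the separated molecules at B3LYP/def2-SVP//B3LYP-D3(BJ)/def2-SVP in the gas phase. The next level on our list has a barrier of 7.2 kcal/mol in electronic energy above the separated molecules at B3LYP-D3(BJ)/6-31G(d)//B3LYP-D3(BJ)/def2-SVP in the gas phase. Another basis set brings a barrier of 14.2 kcal/mol in electronic energy above the separated molecules at B3LYP-D3(BJ)/def2-TZVP//B3LYP-D3(BJ)/def2-SVP in the gas phase. Two levels remain, each with another functional in its name. One has a barrier of 16.4 kcal/mol in electronic energy above the separated molecules at M06-2X/def2-TZVP//B3LYP-D3(BJ)/def2-SVP in the gas phase. The other has a barrier of 10.1 kcal/mol in electronic energy above the separated molecules at ωB97X-D/def2-SVP//B3LYP-D3(BJ)/def2-SVP in the gas phase.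

What about the two ends of the step, the product against the two reactants? At home you find a reaction energy that comes to -4.3 kcal/mol in electronic energy between the separate, relaxed molecules of the two sides at B3LYP-D3(BJ)/def2-SVP in the gas phase. Next on the list is a reaction energy that comes to 3.3 kcal/mol in electronic energy between the separate, relaxed molecules of the two sides at B3LYP/def2-SVP//B3LYP-D3(BJ)/def2-SVP in the gas phase. Then comes a reaction energy that comes to -5.8 kcal/mol in electronic energy between the separate, relaxed molecules of the two sides at B3LYP-D3(BJ)/6-31G(d)//B3LYP-D3(BJ)/def2-SVP in the gas phase. After it stands a reaction energy that comes to 3.8 kcal/mol in electronic energy between the separate, relaxed molecules of the two sides at B3LYP-D3(BJ)/def2-TZVP//B3LYP-D3(BJ)/def2-SVP in the gas phase. The calculation also provides a reaction energy that comes to -4.0 kcal/mol in electronic energy between the separate, relaxed molecules of the two sides at M06-2X/def2-TZVP//B3LYP-D3(BJ)/def2-SVP in the gas phase. The list closes with a reaction energy that comes to -9.2 kcal/mol in electronic energy between the separate, relaxed molecules of the two sides at ωB97X-D/def2-SVP//B3LYP-D3(BJ)/def2-SVP in the gas phase.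

Now the shifts in the barrier, in the same order. To begin, going from B3LYP-D3(BJ)/def2-SVP to B3LYP/def2-SVP//B3LYP-D3(BJ)/def2-SVP, in electronic energy in the gas phase, raises the barrier, counted from the separated molecules, by 6.3 kcal/mol. Next, going from B3LYP-D3(BJ)/def2-SVP to B3LYP-D3(BJ)/6-31G(d)//B3LYP-D3(BJ)/def2-SVP, in electronic energy in the gas phase, moves the barrier, counted from the separated molecules, by 0.9 kcal/mol: the two values count as about the same. Then, going from B3LYP-D3(BJ)/def2-SVP to B3LYP-D3(BJ)/def2-TZVP//B3LYP-D3(BJ)/def2-SVP, in electronic energy in the gas phase, raises the barrier, counted from the separated molecules, by 6.1 kcal/mol. For the first of the other functionals, going from B3LYP-D3(BJ)/def2-SVP to M06-2X/def2-TZVP//B3LYP-D3(BJ)/def2-SVP, in electronic energy in the gas phase, raises the barrier, counted from the separated molecules, by 8.3 kcal/mol. And for the second, going from B3LYP-D3(BJ)/def2-SVP to ωB97X-D/def2-SVP//B3LYP-D3(BJ)/def2-SVP, in electronic energy in the gas phase, raises the barrier, counted from the separated molecules, by 2.0 kcal/mol.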